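`[CH3:8][n:3]1[c:10]([cH:5]cc1)-[c:7]1[cH:2]c(-c2ccc(cc2)Br)n(C=O)c([c:4]1[C:6]#N)=O`

We start with a pyridone ring and a pyrrole ring, joined by the single bond C10-C7, which runs from a pyrrole carbon to a pyridone carbon. Here is the drawing: `[CH3:8][n:3]1[c:10]([cH:5]cc1)-[c:7]1[cH:2]c(-c2ccc(cc2)Br)n(C=O)c([c:4]1[C:6]#N)=O`. On the pyridone, the ring nitrogen carries a formyl group and lies across the ring from C7. The carbon beside that nitrogen bears a bromophenyl group, and the ring carbonyl sits between the nitrogen and C4.

OrbMol v2 (a neural network potential) yielded both geometries and energies. No bond forms or breaks here, and the start and the end are drawn alike. We hold the pyridone still on the board and swing the pyrrole about C10-C7. The step is the passage of two joined aromatic rings through one plane.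

Now we take stock of the neighbours. Around C10-C7, C4 bears a cyano group, C2 bears a hydrogen, N3 bears a methyl group and C5 bears a hydrogen. We also fix the labels: H8 belongs to the methyl group, H2 sits on C2, H5 sits on C5, and C6 is the cyano carbon. In the flat form N3 lines up with C2, and C5 with C4.

The drawing leaves several things open. How far apart are the ring planes at the start and at the end, and how fully do they meet on the way? How tight do the contacts become along each edge? Does the joining bond stretch, or does an angle open instead? And how much energy does the whole swing cost?

We take the twist first. At the transition state the twist of one ring against the other comes to 2°; it is about 40° at the start and about 40° at the end. The torsion N3-C10-C7-C4 is 178° at the saddle point. Then we walk along the two edges. On the edge where N3 faces C2, the closest contact at the saddle point is H8···H2 at 2.00 Å. At the transition state, where C5 meets C4, H5···C6 is down to 2.29 Å. Next comes the framework that carries those edges. C10-C7 stays at 1.46 Å throughout. At the start the angle N3-C10-C7 is 123°, at the transition state 126°, at the end 123°.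

That completes the shape at the three points. The potential was trained to match ωB97M-V/def2-TZVPD. Now we write the energies on the board. Counting starts at the starting minimum, in gas-phase electronic energy. The swing passes through a saddle point 4.5 kcal/mol above the start. The path was followed from a single starting conformer. The end lies at 0.3 kcal/mol against the start, which counts as level. Only this passage was computed, not the one that brings N3 past C4.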